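Read from the drawn structures, the reactant `C[c:5]1[cH:8]c[nH:7][cH:6]1` is a five-membered ring with one nitrogen, N7, which carries its own hydrogen. C5 bears the methyl group and is bonded to two ring carbons, C8 and C6. C8 carries the hydrogen H8, and C6 is joined to N7. With labels the step is written `C[c:5]1[cH:8]c[nH:7][cH:6]1>>C[C@H:5]1[C-:8]=C[NH:7][CH+:6]1`. Two bonds to hydrogen are at stake: C8-H8 breaks and C5-H8 forms. H8, C8 and C5 make up the three-membered ring of reacting atoms at the transition state. In the product `C[C@H:5]1[C-:8]=C[NH:7][CH+:6]1`, C5 holds four substituents, among them the methyl group and the former H8. C8 is drawn with a negative formal charge and C6 with a positive one, while N7 keeps its hydrogen.

From these structures alone a forecaster tried to anticipate the course of the shift. The forecaster reasoned that the ring would give up its cyclic conjugation once C5 became saturated. It reasoned that the two formal charges could not cancel while N7 kept its hydrogen, so the product should be of high energy. The forecaster held that the methyl group and the lone pair on N7 would help somewhat, but that neither would make up for these costs. The forecaster pictured the hydrogen bridging the two carbons in a three-centre arrangement, with no intermediate expected on the way. Since the step should run strongly against the energy, the forecaster expected a transition state close in character to the product. The forecaster concluded that the old bond to hydrogen would have to be given up ahead of the making of the new one. The cost of such a shift, added to the penalties named, led to its guess for the barrier.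

Before the path is followed, two conventions are needed. For the energies, the level is B3LYP-D3(BJ)/def2-SVP in the gas phase and the energies are given in electronic energy, unless something else is named; a barrier is counted from the minimum at the reactant end of the path. For the bonds, the bond orders are of Wiberg's kind, in the IAO basis and the charges are IAO charges.

Where does the hydrogen stand at the top of the path? The calculation places the summit as follows: 59% into the stretch of the path in which the bonds change, the electronic energy at B3LYP-D3(BJ)/def2-SVP in the gas phase stands at 85.2 kcal/mol above the minimum at the reactant end of the path; C5-H8 is 1.19 Å long (bond order 0.60), C8-H8 is 1.48 Å long (0.26). On the position of this summit, the blind forecast that the transition state would be late holds: judged by how far the bond changes have come, the transition state is late. On the sequence of the two bonds to hydrogen, the forecast that C8-H8 would change before C5-H8 along the path stays open: the calculation does not settle it.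

What remains to be looked at is the product end, where H8 should be attached to C5 and the energy shows what is left of the climb. The calculation finds that 98% into the stretch of the path in which the bonds change, the electronic energy at B3LYP-D3(BJ)/def2-SVP in the gas phase stands at 82.7 kcal/mol above the minimum at the reactant end of the path; C5-H8 is 1.13 Å long (bond order 0.80), C8-H8 is 1.90 Å long (0.06). On the form of the profile, the blind forecast that the path would run in one stage holds: the path runs in one stage.

How high, then, is the climb? The calculation gives an 85.2 kcal/mol barrier in electronic energy above the minimum at the reactant end of the path at B3LYP-D3(BJ)/def2-SVP in the gas phase. A second treatment on the same geometries gives an 82.7 kcal/mol barrier in electronic energy above the minimum at the reactant end of the path at ωB97M-V/def2-TZVP//B3LYP-D3(BJ)/def2-SVP in the gas phase. On the height, the blind forecast of 70.0 kcal/mol for the barrier in electronic energy above the minimum at the reactant end of the path at B3LYP-D3(BJ)/def2-SVP in the gas phase came out 15.2 kcal/mol too low.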